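`C[B:3](C)[C@@H:7]1[CH:4]=[CH:9][CH:5]=[C:2]1C(F)F`

A: Start with the drawing. The dimethylboryl group sits on C7, the one saturated carbon of the ring. C7 is bonded to C2, which carries the difluoromethyl group, and also to C4, which carries a hydrogen.

B: And the step as drawn?

A: The reaction is `C[B:3](C)[C@@H:7]1[CH:4]=[CH:9][CH:5]=[C:2]1C(F)F>>C[B:3](C)[C@H:4]1[CH:7]=[C:2](C(F)F)[CH:5]=[CH:9]1`. B3-C4 forms and B3-C7 breaks. C7-C2 rises to a double bond, and so does C9-C5. C4-C9 drops to a single bond, and so does C5-C2.

B: What is it called?

A: The step drawn here, read from left to right, is a [1,5]-sigmatropic shift of a boryl group around a cyclopentadiene ring.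

B: What would one expect from the structures alone?

A: The forecaster reasoned that the empty orbital on boron would let the group bridge C7 and C4 in the transition state. It expected a delocalized transition state and an easy migration. The forecaster thought the need to desymmetrize the ring and the two methyl groups on boron would raise the barrier somewhat.

B: And the two ends of the step?

A: The forecaster argued that the boryl and difluoromethyl groups would sit uncomfortably next to each other in the reactant. It reasoned that the product would ease this by moving boron one position away. It expected the difluoromethyl group to stay conjugated with the diene, a mistaken premise since that group is saturated and only attached to the diene, and it expected the product to lie lower in energy.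

B: How high is the climb, then?

A: Energies are given in electronic energy at ωB97M-V/def2-TZVP//B3LYP-D3(BJ)/def2-SVP in the gas phase, unless something else is named, and a barrier is counted from the reactant at its lowest located minimum. The calculation finds a 5.8 kcal/mol barrier in electronic energy above the reactant at its lowest located minimum at ωB97M-V/def2-TZVP//B3LYP-D3(BJ)/def2-SVP in the gas phase. The blind forecast of 12.0 kcal/mol for the barrier in electronic energy above the reactant at its lowest located minimum at ωB97M-V/def2-TZVP//B3LYP-D3(BJ)/def2-SVP in the gas phase was 6.2 kcal/mol too high.

B: What stands beside that number?

A: Next comes a 5.6 kcal/mol barrier in electronic energy with zero-point energy above the reactant at its lowest located minimum at ωB97M-V/def2-TZVP//B3LYP-D3(BJ)/def2-SVP in the gas phase.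

B: What does the enthalpy of activation stand for?

A: The enthalpy of activation is the enthalpy of the transition state minus that of the reactant, with zero-point and thermal energy included in both. Here the computed value is a 5.1 kcal/mol barrier in enthalpy above the reactant at its lowest located minimum at ωB97M-V/def2-TZVP//B3LYP-D3(BJ)/def2-SVP in the gas phase.

B: And free energy?

A: The harmonic treatment yields a 6.4 kcal/mol barrier in free energy (harmonic, 1 atm) above the reactant at its lowest located minimum at ωB97M-V/def2-TZVP//B3LYP-D3(BJ)/def2-SVP in the gas phase. The treatment of low modes brings a 6.2 kcal/mol barrier in free energy (low modes after Grimme, 1 atm) above the reactant at its lowest located minimum at ωB97M-V/def2-TZVP//B3LYP-D3(BJ)/def2-SVP in the gas phase. The change of standard state leaves a 6.2 kcal/mol barrier in free energy (low modes after Grimme, 1 M) above the reactant at its lowest located minimum at ωB97M-V/def2-TZVP//B3LYP-D3(BJ)/def2-SVP in the gas phase.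

B: Where does the step lead?

A: The path closes on a reaction energy in electronic energy between the minima at the two ends of the path at ωB97M-V/def2-TZVP//B3LYP-D3(BJ)/def2-SVP in the gas phase that comes to 2.2 kcal/mol. The functional of the geometries shows a reaction energy in electronic energy between the minima at the two ends of the path at B3LYP-D3(BJ)/def2-SVP in the gas phase that comes to 3.5 kcal/mol. The two molecules apart give a reaction energy in electronic energy between the separate, relaxed molecules of the two sides at ωB97M-V/def2-TZVP//B3LYP-D3(BJ)/def2-SVP in the gas phase that comes to 2.1 kcal/mol. The blind forecast of -1.5 kcal/mol for the reaction energy in electronic energy between the separate, relaxed molecules of the two sides at ωB97M-V/def2-TZVP//B3LYP-D3(BJ)/def2-SVP in the gas phase was 3.6 kcal/mol too low.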